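Which bonds change in `c1ccc([C:3]#[N+:6][N-:1][C:5](c2cccnc2)=[O:2])cc1>>c1ccc(-[c:3]2[o:2][c:5](-c3cccnc3)[n:1][n:6]2)cc1`, and how high is the barrier of this step?

As drawn, from left to right, this step is a ring closure of an N-acyl nitrile imine to a 1,3,4-oxadiazole.

One bond has to be made, C3-O2. Every bond of the reactant stays in place in the product, and three of them change their order as drawn: C5-O2 drops to a single bond, N1-C5 rises to a double bond, and C3-N6 goes from a triple bond to a double bond.

Now read the reactant along its chain of five atoms: C3, N6, N1, C5, O2. C3 carries a phenyl group and is triply bonded to N6, which bears a formal positive charge. N6 is singly bonded to N1, which bears a formal negative charge, and the two charges on these neighbouring nitrogens leave the molecule neutral overall. N1 is singly bonded to C5, the carbonyl carbon of the acyl group, and C5 is doubly bonded to O2. The third substituent on C5 is a pyridine ring, attached at a ring carbon that has one further ring carbon between it and the ring nitrogen. That pyridine ring and the phenyl group carry none of the bonds that change.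

C3 and O2 are the two ends of the chain, so joining them closes a ring of five atoms. In the product, O2 links C3 and C5 within this new ring. C3 now bears the phenyl group, O2 and a double bond to N6, while C5 bears the pyridine ring, O2 and a double bond to N1. N1 and N6 carry no formal charge in the product.

In this class one molecule passes through the saddle point; level, geometries and harmonic frequencies: B3LYP-D3(BJ)/def2-SVP, gas phase; both barriers count from the reactant at its lowest located minimum. The energy that vibrations keep at absolute zero, the zero-point energy, differs between starting point and saddle point: that difference is added. In electronic energy 6.5 kcal/mol, with zero-point energy 6.1 kcal/mol: this reaction's correction comes to -0.4 kcal/mol. 97 reactions of the class are counted: their median correction is -0.4 kcal/mol, and four of five run from -0.5 kcal/mol to -0.3 kcal/mol. For a further reaction of the class: its electronic barrier less 0.4 kcal/mol, margin 0.1 kcal/mol: enough in at least four of five counted reactions. Here: 6.1 kcal/mol with the median correction, 6.1 kcal/mol by the calculation: 0.0 kcal/mol apart, inside the margin.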